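Which bonds have to be made and broken in `O=[C:6]1[CH2:1][C@H:5](c2c(F)c(F)c(F)c(F)c2F)[O:7]1>>O=[C:6]=[O:7].Fc1c(F)c(F)c([CH:5]=[CH2:1])c(F)c1F`?

As drawn, from left to right, this step is a loss of carbon dioxide from a beta-lactone ([2+2] cycloreversion to an alkene).

Two bonds break, C1-C6 and C5-O7. No new bond joins a pair of atoms that were apart in the reactant. C1-C5 rises to a double bond, and O7-C6 rises to a double bond. With C1-C6 and C5-O7 cut, the ring divides into two fragments, one holding C1 and C5, the other holding C6 and O7.

The reactant, `O=[C:6]1[CH2:1][C@H:5](c2c(F)c(F)c(F)c(F)c2F)[O:7]1`, holds a four-membered ring of three carbons and one oxygen. In ring order its atoms are C6, C1, C5 and O7. C6 carries the carbonyl oxygen, an unlabelled atom outside the ring. C1 is a methylene group with two hydrogens. C5 carries one hydrogen and a pentafluorophenyl ring, with fluorine on all five free positions of that ring. C5 is also the one stereocentre of the reactant.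

One product, `O=[C:6]=[O:7]`, is carbon dioxide, with C6 at the centre between O7 and the former carbonyl oxygen. The other, `[CH2:1]=[CH:5]c1c(F)c(F)c(F)c(F)c1F`, is pentafluorostyrene: C1 is its methylene end, and C5 is the alkene carbon that carries the hydrogen and the pentafluorophenyl ring. The drawn product has no stereocentre at C5.

The energies are electronic, in the gas phase; a reaction energy is the difference between the separate, relaxed molecules of the two sides; the geometries come from B3LYP-D3(BJ)/def2-SVP and stay the same at both levels.

For this step the calculation gives a reaction energy of -13.4 kcal/mol at M06-2X/def2-TZVP and of -11.4 kcal/mol at ωB97M-V/def2-TZVP: the reaction energy shifts by +2.0 kcal/mol.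

Over 172 counted steps of this class, the median shift is +1.9 kcal/mol, with eight of ten between +1.2 kcal/mol and +2.3 kcal/mol; this step, one of those counted, lies inside that span.

For a further step of this class, the estimate of the reaction energy at ωB97M-V/def2-TZVP is the value at M06-2X/def2-TZVP plus 1.9 kcal/mol, with a margin of 0.7 kcal/mol (how far the span above reaches from its median); that margin is on the change of level alone.

For this step the rule yields -13.4 kcal/mol plus 1.9 kcal/mol, that is -11.5 kcal/mol, against -11.4 kcal/mol at ωB97M-V/def2-TZVP, 0.1 kcal/mol away, inside the margin.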